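Look at what is attached to the reacting atoms in this step: `C=[N:6][N@H+:9]([O-:1])[C:4](N)=O>>C=[N:6][NH:9][O:1][C:4](N)=O`. A class here gathers steps in which the same bonds change; in this step a carbon-oxygen bond forms and a carbon-nitrogen bond breaks; its fellow members are steps that start from one molecule, from a public data set, recomputed here. The sorting looks at the changing bonds and at which of them share an atom, at nothing beyond in the molecule; the members hold up to 10 non-hydrogen atoms.

Which groups do you find around the reacting atoms? Start with N9: it carries a formal positive charge and has four neighbours, namely one hydrogen, O1, N6 and C4. O1 is bonded to N9 alone and carries a formal negative charge. The two charges stand on neighbouring atoms, and the molecule as a whole is neutral. And C4? It is a carbonyl carbon, with a doubly bonded oxygen and an amino group on it. N6 has a double bond to a methylene carbon, and its single bond goes to N9.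

Which bonds must change? N9-C4 breaks and C4-O1 forms, so the carbonyl carbon passes from N9 to the neighbouring O1. What do you have in the product, `C=[N:6][NH:9][O:1][C:4](N)=O`? O1 now links N9 to C4, and both formal charges are gone. N9 now bears its hydrogen, N6 and O1, and C4 bears O1 where N9 stood.

Counted from the minimum at the reactant end of the path: electronic energies, gas phase, geometries from B3LYP-D3(BJ)/def2-SVP throughout. 30.1 kcal/mol at B3LYP/def2-SVP, 31.0 kcal/mol at B3LYP-D3(BJ)/def2-SVP: this step's barrier moves by +0.9 kcal/mol between the two. In its class, 145 steps computed alike, the same change comes to +0.8 kcal/mol in the median and to between +0.2 kcal/mol and +1.2 kcal/mol in eight of ten: this step lies inside that span. With the median of the class added, the barrier at B3LYP/def2-SVP met the one at B3LYP-D3(BJ)/def2-SVP within 0.6 kcal/mol in eight of ten or more of the counted steps; the same sum and allowance serve for a next step computed alike. Taken as it is, this step's barrier at B3LYP/def2-SVP misses the one at B3LYP-D3(BJ)/def2-SVP by 0.9 kcal/mol; the sum with the median, 30.9 kcal/mol, is 0.1 kcal/mol off, within the allowance. This step is itself among the 145 steps counted.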